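`COC(=O)[C:7](C)=[N+:6]=[N-:5].CS(=O)(=O)[C:2]#[N:3]`

Five atoms make up the ring in which the bonds change, and the drawn reaction names them, C7, N6, N5, N3 and C2: `COC(=O)[C:7](C)=[N+:6]=[N-:5].CS(=O)(=O)[C:2]#[N:3]>>COC(=O)[C@:7]1(C)[N:6]=[N:5][N:3]=[C:2]1S(C)(=O)=O`. As drawn, from left to right, this step is a 1,3-dipolar cycloaddition of a diazo compound to a cyano group. Partner A is `COC(=O)[C:7](C)=[N+:6]=[N-:5]`, which bears N5, N6 and C7, and partner B is `CS(=O)(=O)[C:2]#[N:3]`, which bears C2 and N3. C7 carries a methyl group and the ester group; C2 carries the methylsulfonyl group. Two bonds form, C7-C2 and N5-N3, and none breaks as drawn. C7-N6 drops to a single bond, and the triple bond C2-N3 becomes a double bond.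

What has to be known next? Does the path stop at an intermediate between its two ends? The path runs in one stage, and its saddle point has a single imaginary frequency of 396i cm-1. The drawing leaves open whether the two new bonds arise at one pace, and that needs checking. The optimised structure has lengths of 1.99 Å for C7-C2 and 2.39 Å for N5-N3 at the transition state. For scale, the product has C7-C2 at 1.51 Å at the product end of the path and N5-N3 at 1.49 Å.

These are different pairs of atoms, and lengths alone leave the question open. What do the bond orders say? By bond order is meant the Wiberg bond order in the IAO basis, by charge the IAO charge, at B3LYP-D3(BJ)/def2-SVP. The bond order of N5-N3 at the transition state, 0.22, is smaller than that of C7-C2, 0.43. C7-C2 has made 45% of its change in bond order at the transition state, while N5-N3 has made 22% of its change in bond order. And the sequence along the path? Along the path C7-C2 changes before N5-N3. How closely do the two bonds keep pace? The calculation assigns a synchronicity of 0.66 at the transition state.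

And the bonds already present in the ring? The saddle point has a bond order of 1.13 for C7-N6 at the transition state, a bond order of 2.49 for C2-N3 and a bond order of 2.44 for N6-N5. Where between reactant and product does this structure lie? On average the two forming bonds stand at 34% of their change in bond order, and the saddle point is early.

What happens to the charge at the two ends of the new bonds? C7 goes from -0.13 e on C7 at the reactant end of the path to -0.01 e on C7 at the transition state. N3 goes from -0.13 e on N3 at the reactant end of the path to -0.30 e on N3 at the transition state.

Only the energies remain to be asked for. Here the level is ωB97M-V/def2-TZVP//B3LYP-D3(BJ)/def2-SVP in the gas phase, energies are told in electronic energy and a barrier is measured from the complex of the two partners, save where something else is named. What does it cost to bend each partner into its shape at the saddle point? The electronic distortion energy of partner A at B3LYP-D3(BJ)/def2-SVP in the gas phase, 19.8 kcal/mol, is larger than that of partner B, 10.9 kcal/mol. Against that cost stands an electronic interaction energy of -29.5 kcal/mol between the two distorted partners at the transition state at B3LYP-D3(BJ)/def2-SVP in the gas phase. How high, then, is the climb? The computed path has a barrier that comes to 14.7 kcal/mol in electronic energy above the complex of the two partners at ωB97M-V/def2-TZVP//B3LYP-D3(BJ)/def2-SVP in the gas phase. And where does the step end? It closes with a -11.6 kcal/mol reaction energy in electronic energy between the minima at the two ends of the path at ωB97M-V/def2-TZVP//B3LYP-D3(BJ)/def2-SVP in the gas phase.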